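For the step `CC[N+:8](=[CH2:9])[O-:5].FC(F)(F)[C:7]#[N:4]>>CC[N:8]1[CH2:9][N:4]=[C:7](C(F)(F)F)[O:5]1`, which bonds change between the labelled atoms, and what does the calculation give for it?

An ethyl group sits on N8 of one reactant, next to O5 and the methylene carbon C9, and a trifluoromethyl group sits on C7 of the other reactant, next to N4. The step drawn here, read from left to right, is a 1,3-dipolar cycloaddition of a nitrone to a nitrile.

The reactant with the ethyl group is the nitrone: N8 bears a formal positive charge, O5 bears a formal negative charge, and N8 is double-bonded to C9. The other reactant is the nitrile, with a triple bond between C7 and N4. The product side holds one neutral molecule, a five-membered ring built from N8, C9, N4, C7 and O5. Two bonds form, C9-N4 and O5-C7, each joining an end of the nitrone to an end of the nitrile. No pair of bonded atoms comes apart: C9-N8 drops to a single bond and N4-C7 drops to a double bond. The formal charges on N8 and O5 are gone on the product side.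

A reaction energy is the difference between the separate, relaxed molecules of the two sides; one set of geometries, optimised at B3LYP-D3(BJ)/def2-SVP, serves both levels; the energies are electronic, in the gas phase. This step's reaction energy reads -27.5 kcal/mol at B3LYP/def2-SVP and -32.9 kcal/mol at B3LYP-D3(BJ)/def2-SVP, a shift of -5.4 kcal/mol. Within the class, over 67 counted steps, the median shift is -5.8 kcal/mol and eight of ten fall between -6.9 kcal/mol and -4.8 kcal/mol; this step, one of those counted, lies inside that span. As to a further step of the class, take 5.8 kcal/mol off its reaction energy at B3LYP/def2-SVP to estimate the one at B3LYP-D3(BJ)/def2-SVP; the margin is 1.1 kcal/mol (how far the span above reaches from its median); what the margin covers is the shift's spread among the counted steps, not the error of either level. Applied to this step, the rule turns -27.5 kcal/mol into -33.3 kcal/mol (less 5.8 kcal/mol), where B3LYP-D3(BJ)/def2-SVP gives -32.9 kcal/mol, 0.4 kcal/mol away, inside the margin.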